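The groups on the reacting atoms can be read from the reaction as drawn, `CNC(=O)[C@@H:2]([O:1][CH:4]=[CH2:9])[CH:8]=[CH2:7]>>CNC(=O)/[CH:2]=[CH:8]/[CH2:7][CH2:9][CH:4]=[O:1]`. As drawn, from left to right, this step is a Claisen-type [3,3]-sigmatropic rearrangement of an allyl vinyl or allyl aryl ether, sulfide or amine. The reactant `[CH2:9]=[CH:4][O:1][C@@H:2]([CH:8]=[CH2:7])C(=O)NC` is an open chain with no ring. Its stereocentre is C2, which bears four different substituents: a hydrogen, the ether oxygen O1, the vinyl carbon C8, and the carbonyl carbon of a secondary amide whose nitrogen carries one methyl group. O1 links C2 to C4, and C4 is the inner carbon of a vinyl group whose terminal methylene is C9. C8 is the inner carbon of a second vinyl group, whose terminal methylene is C7. The amide stands directly on C2, and none of its atoms is among the labelled ones. The six labelled atoms therefore run as one chain, C9, C4, O1, C2, C8, C7, with a double bond at each end. Between the two terminal carbons, C9-C7 forms, and in the middle of the chain O1-C2 breaks. On one side, C4-O1 rises to a double bond and C9-C4 drops to a single bond. On the other, C2-C8 rises to a double bond and C8-C7 drops to a single bond. At the saddle point the reacting atoms form a ring of six atoms, a boat, with the amide carbonyl group s-cis to the forming C2-C8 double bond. In the product `CNC(=O)/[CH:2]=[CH:8]/[CH2:7][CH2:9][CH:4]=[O:1]`, again an open chain, C4 is an aldehyde carbon, C7 and C9 are linked methylene groups, and C2 is an alkene carbon bearing the amide and one hydrogen, with its double bond trans as drawn. The geometries come from B3LYP-D3(BJ)/def2-SVP; the barriers, electronic energies in the gas phase, count from the reactant at its lowest located minimum. +7.8 kcal/mol: by so much this step's barrier moves from B3LYP-D3(BJ)/def2-SVP, 29.9 kcal/mol, to ωB97M-V/def2-TZVP, 37.7 kcal/mol. The class's own record, 2,091 steps computed alike: a median move of +6.1 kcal/mol, eight of ten from +4.8 kcal/mol to +7.6 kcal/mol: this step lies over the upper end of that span. The barrier at B3LYP-D3(BJ)/def2-SVP with the class's median added came within 1.5 kcal/mol of the barrier at ωB97M-V/def2-TZVP in eight of ten or more of these steps: allow for as much on a next step of the class. For this step the sum did not come within the allowance: 36.0 kcal/mol, 1.7 kcal/mol from its barrier at ωB97M-V/def2-TZVP.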